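The reactant `CNC(C)(C)[CH2:5][OH:3]` carries a hydroxyl group on a methylene carbon, C5. The neighbour of C5 is a quaternary carbon that bears two methyl groups and a methylamino group. The reacting atoms are C5, its hydrogen H5, the oxygen O3 and the hydroxyl hydrogen H3. With labels the step is `CNC(C)(C)[CH2:5][OH:3]>>CNC(C)(C)[CH:5]=[O:3].[H][H]`.

Which bonds must change? C5-H5 breaks and O3-H3 breaks. H3-H5 forms, and the two hydrogens leave as a hydrogen molecule. C5-O3 rises to a double bond, which gives the aldehyde `CNC(C)(C)C=O`. At the transition state the reacting atoms form a ring of four atoms.

What would one expect from the structures alone? The forecaster reasoned that a four-centre loss of hydrogen should pass through a tight and costly transition state. It reasoned that the nitrogen could not take part in the forming carbonyl group, so the barrier should lie in the range usual for such an elimination from an alcohol. The forecaster thought the bond from carbon to hydrogen the weaker of the two breaking bonds, so C5-H5 should stretch before H3-H5 forms. The forecaster argued that both hydrogens would have to come within bonding distance of each other, so the transition state should be late. The path was expected to run as one continuous stage with no intermediate.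

Two conventions are needed for the walk along the path. In what follows, energies are given in electronic energy at B3LYP-D3(BJ)/def2-SVP in the gas phase, unless something else is named, and a barrier is counted from the minimum at the reactant end of the path. Likewise, bond orders are Wiberg bond orders in the IAO basis and charges are IAO charges.

How high is the climb? The top of the path corresponds to a barrier of 87.4 kcal/mol in electronic energy above the minimum at the reactant end of the path at B3LYP-D3(BJ)/def2-SVP in the gas phase. A single-point energy on the same geometry yields a barrier of 89.6 kcal/mol in electronic energy above the minimum at the reactant end of the path at ωB97M-V/def2-TZVP//B3LYP-D3(BJ)/def2-SVP in the gas phase. On the height, the blind forecast of 80.0 kcal/mol for the barrier in electronic energy above the minimum at the reactant end of the path at B3LYP-D3(BJ)/def2-SVP in the gas phase lies 7.4 kcal/mol under the calculated value.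

Where do the four ring atoms stand at the top? Look at the distance between the two hydrogens and at the two bonds that let them go: at 45% of the stretch of the path in which the bonds change the electronic energy at B3LYP-D3(BJ)/def2-SVP in the gas phase is 87.4 kcal/mol above the minimum at the reactant end of the path, with H3-H5 at 1.01 Å (bond order 0.27), C5-H5 at 1.48 Å (0.37), O3-H3 at 1.38 Å (0.18).

Where on the path is that? The transition state comes at 45% of the stretch of the path in which the bonds change. As to its position, the blind forecast that the transition state would be late does not hold: judged by how far the bond changes have come, the transition state is central.

Do the bonds change one after the other? For the carbon side, at the transition state, C5-H5 is further along than H3-H5. For the oxygen side, O3-H3 is further along than H3-H5 at the transition state. Concerning the sequence along the whole path, the blind forecast that C5-H5 would change before H3-H5 along the path has the numbers leaning in its favour: they put C5-H5 ahead, though not by enough on every measure for a firm call.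

Is there any pause on the way? The forecast that the path would run in one stage holds: the path runs in one stage.

What remains is the product end, where the thing to look at is the hydrogen molecule and its distance from C5 and O3: at 98% of the stretch of the path in which the bonds change the electronic energy at B3LYP-D3(BJ)/def2-SVP in the gas phase is 48.3 kcal/mol above the minimum at the reactant end of the path, with H3-H5 at 0.76 Å (bond order 0.86), C5-H5 at 1.92 Å (0.03), O3-H3 at 1.91 Å (0.00).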